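The forecaster could see the two structures, the bonds that change, the level of theory and the medium, and it could see no number of the calculation. The reaction as drawn is `CC(=O)[C:6](C)=[N+:4]=[N-:1].CC(=O)OC[C:9]#[C:8]C>>CC(=O)OC[C:9]1=[C:8](C)[C@:6](C)(C(C)=O)[N:4]=[N:1]1`. The step drawn here, read from left to right, is a 1,3-dipolar cycloaddition of a diazo compound to an alkyne. Partner A is `CC(=O)[C:6](C)=[N+:4]=[N-:1]`, which bears N1, N4 and C6, and partner B is `C[C:8]#[C:9]COC(C)=O`, which bears C8 and C9.

In partner A, C6 carries a methyl group and an acetyl group and is bonded to N4, which is bonded in turn to the terminal atom N1. In partner B, the triple bond C8-C9 has a methyl group on C8 and an acetoxymethyl group on C9. The drawing joins C6 to C8 and N1 to C9, so C6-C8 and N1-C9 are the two bonds that form. The new ring holds five atoms: C6, N4, N1, C9 and C8. In the drawn product C8-C9 and N4-N1 are double bonds and C6-N4 is a single bond. C6 then has four neighbours: N4, C8, the methyl carbon and the acetyl carbon.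

The forecaster reasoned that the acetyl group made the diazo compound poor in electrons. The forecaster judged the alkyne to be hardly activated by its methyl and acetoxymethyl groups. The forecaster expected the barrier to be raised because both alkyne carbons carried substituents and C6 already bore two. The forecaster thought that the carbon end of the diazo group was the more nucleophilic and polarizable terminus. It expected the two forming bonds to differ in length at the transition state, with C6-C8 the shorter and N1-C9 the longer. The forecaster argued that losing the carbon-nitrogen double bond and the triple bond would cost energy before new bonding paid it back. It concluded that the transition state would be central on the path.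

The calculation locates a transition state with a single imaginary frequency of 437i cm-1. Along the path the bonds change in one stage. The reacting atoms form a ring of five atoms, and the non-reacting carbonyl group on C6 is s-trans. C6-C8 makes up 56% of the stretching of the two forming bonds in the imaginary mode, and N1-C9 makes up 44% of the stretching of the two forming bonds in the imaginary mode.

The optimised structure has a C6-C8 distance of 2.30 Å at the transition state. The forecast of 2.25 Å for C6-C8 proved 0.05 Å too short, which counts as a hit. At the nitrogen end the same structure shows an N1-C9 distance of 2.18 Å. The forecast of 2.50 Å for N1-C9 proved 0.32 Å too long. The forecast that C6-C8 would be the shorter forming bond at the transition state does not hold: N1-C9 is the shorter. The closed ring then has a C6-C8 distance of 1.51 Å at the product end of the path and an N1-C9 distance of 1.42 Å.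

The next question is how far the bonds have come, and by bond order is meant the Wiberg bond order in the IAO basis, by charge the IAO charge, at B3LYP-D3(BJ)/def2-SVP. The two new contacts carry a C6-C8 bond order of 0.28 at the transition state and an N1-C9 bond order of 0.30. Within the partners the saddle point has a C6-N4 bond order of 1.24, a C8-C9 bond order of 2.44 and an N4-N1 bond order of 2.26. C6-C8 has covered 28% of the way to its product bond order, and N1-C9 has covered 27% of the way to its product bond order. On average the two forming bonds stand at 28% of their change in bond order. The blind forecast that the transition state would be central does not hold: this is an early transition state. Charge passes between the two molecules on the way: partner A has given up 0.05 e of charge at the transition state, and partner B has taken up 0.05 e of charge at the transition state.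

Energies come next: here the level is ωB97M-V/def2-TZVP//B3LYP-D3(BJ)/def2-SVP in the gas phase, energies are told in electronic energy and a barrier is measured from the separated molecules, save where something else is named. Between the two ends of the step the calculation gives a -52.1 kcal/mol reaction energy in electronic energy between the separate, relaxed molecules of the two sides at ωB97M-V/def2-TZVP//B3LYP-D3(BJ)/def2-SVP in the gas phase. Among the frontier orbitals, the gap from the HOMO of partner A to the LUMO of partner B at B3LYP-D3(BJ)/def2-SVP, 6.7 eV, is larger than the gap from the HOMO of partner B to the LUMO of partner A at B3LYP-D3(BJ)/def2-SVP, 5.1 eV. Reaching the saddle point costs each partner energy: the electronic distortion energy of partner B at B3LYP-D3(BJ)/def2-SVP in the gas phase, 12.8 kcal/mol, is smaller than that of partner A, 20.6 kcal/mol. Against this stands an electronic interaction energy of -21.9 kcal/mol between the two distorted partners at the transition state at B3LYP-D3(BJ)/def2-SVP in the gas phase. The 20.6 kcal/mol of electronic energy to distort partner A, the 12.8 kcal/mol of electronic energy to distort partner B and the electronic interaction energy of -21.9 kcal/mol between them add up to the barrier of 11.5 kcal/mol in electronic energy above the separated molecules at B3LYP-D3(BJ)/def2-SVP in the gas phase. The final figure for the climb is a barrier of 15.8 kcal/mol in electronic energy above the separated molecules at ωB97M-V/def2-TZVP//B3LYP-D3(BJ)/def2-SVP in the gas phase. The blind forecast of 22.0 kcal/mol for the barrier in electronic energy above the separated molecules at ωB97M-V/def2-TZVP//B3LYP-D3(BJ)/def2-SVP in the gas phase proved 6.2 kcal/mol too high.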